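What is the barrier of the step `C=[CH:1][CH2:9][CH:8](OC)[N:6](C)C>>C=[CH:1][N:6](C)C.CO[CH:8]=[CH2:9]` at each of two levels of theory, where does the gap between them stand among the steps of its class, and what allowance does that give for a next step of the class?

In the reactant `C=[CH:1][CH2:9][CH:8](OC)[N:6](C)C`, C8 bears a methoxy group, one hydrogen and the nitrogen N6, and next to it stands the methylene carbon C9, which joins C8 to C1. In this step, as in every member of its class, a carbon-nitrogen bond forms, a carbon-carbon bond breaks, a carbon-nitrogen bond breaks and a carbon-carbon single bond becomes a double bond; the members are steps that start from one molecule, all from two public data sets and recomputed here. The class takes in which changing bonds share an atom and leaves out all else in a structure; in size the members go up to 10 non-hydrogen atoms.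

The reactant is a single open chain, an amine and an ether on the same carbon. N6 bears two methyl groups besides C8, and C1 bears one hydrogen and a double bond to a terminal methylene carbon. Two bonds break, C9-C1 and C8-N6, and the chain comes apart into two molecules. At the saddle point N6, C1, C9 and C8 form a ring of four atoms. The new bond N6-C1 gives `C=CN(C)C`, dimethylvinylamine, with the nitrogen on the vinyl group. C8-C9 rises to a double bond in `[CH2:9]=[CH:8]OC`, methyl vinyl ether, where C8 bears the methoxy oxygen and C9 is a terminal methylene.

Geometries from B3LYP-D3(BJ)/def2-SVP; on them electronic energies in the gas phase, barriers from the minimum at the reactant end of the path. At M06-2X/def2-TZVP this step's barrier is 74.7 kcal/mol, at ωB97M-V/def2-TZVP 76.2 kcal/mol: a move by +1.5 kcal/mol. Over 419 steps of the class, computed alike, that change has a median of +0.1 kcal/mol; its middle eight tenths run from -1.2 kcal/mol to +1.2 kcal/mol: this step lies over the upper end of that span. The class's median move is small, +0.1 kcal/mol, so it is the allowance that counts; for a next step of this class computed alike, add the class's median to its barrier at M06-2X/def2-TZVP and allow 1.3 kcal/mol either way for the barrier at ωB97M-V/def2-TZVP: in the class itself that held for eight of ten or more of the steps. Left as it stands, this step's 74.7 kcal/mol at M06-2X/def2-TZVP lies 1.5 kcal/mol from its barrier at ωB97M-V/def2-TZVP; with the median added the sum reads 74.8 kcal/mol and misses by 1.4 kcal/mol: outside the allowance. This step is one of the 419 steps counted.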